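The forecaster reasoned on first seeing the structures that this would be a four-centre fragmentation. The forecaster pictured the hydroxyl oxygen shifting across the backbone while the central carbon-carbon bond gives out. It reasoned that such a four-centre arrangement has an unfavourable orbital symmetry. That alone should push the barrier up, in the forecaster's view.

For my own reference, the drawn structures. The reactant is `C=[C:2]([OH:6])[C:5](=O)[C:7](=C)N`. The products are `C=[C:2]=[C:5]=O` and `C=[C:7](N)[OH:6]`. Between the two pictures C7-O6 forms, C5-C7 breaks and C2-O6 breaks. The reacting atoms make a ring of four at the transition state. O6 keeps its hydrogen on both sides as drawn.

Back to the forecast. The forecaster thought the substituents would help only a bit. It reasoned that the amino group on C7 would feed electron density toward the new carbon-oxygen bond. It reasoned that the ketone at C5 would take up the electrons released at C2. The forecaster judged the cumulated ketene product to be of high energy, so it expected the step to cost energy overall. The forecaster concluded that the transition state should come late. It expected the carbon-carbon bond to be largely broken there, and it expected the new carbon-oxygen bond to be well advanced. Both distances should be stretched beyond normal bond lengths but within bonding range, the forecaster argued. An unfavourable geometry plus a costly product should give a high barrier, it reasoned.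

Now the calculation, geometry before energies. The saddle point shows lengths of 1.54 Å for C7-O6 and 2.44 Å for C5-C7 and 1.53 Å for C2-O6 at the transition state. A note on definitions for what comes next: bond orders are Wiberg bond orders in the IAO basis and charges are IAO charges, at B3LYP-D3(BJ)/def2-SVP on the data set's geometries. At the four-membered ring the calculation gives a C7-O6 bond order of 0.71 at the transition state, a C5-C7 bond order of 0.14 and a C2-O6 bond order of 0.73. The bond that stays in the ketene fragment shows a C5-C2 bond order of 1.25. On how far each has come: C7-O6 has made 68% of its change in bond order, and C5-C7 has made 85% of its change in bond order. For the old carbon-oxygen bond, C2-O6 has made 31% of its change in bond order. Over the set, the three forming and breaking bonds have made 61% of their change in bond order on average. On the carbon-carbon bond against the new carbon-oxygen bond: at the transition state, C7-O6 is less advanced than C5-C7. Against the old one: at the transition state, C5-C7 is further along than C2-O6. The charges the calculation gives are 0.24 e on C7 at the transition state and -0.28 e on O6.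

Energies need a convention: barriers are counted from the reactant as the data set optimised it on its own; unless something else is named they are given in electronic energy, in the gas phase, at B3LYP-D3/TZVP. The saddle point and the energies, at B3LYP-D3/TZVP, come from the RGD1 data set, which assigned the saddle point to this reaction with a trained classifier and reports no path followed from it at a DFT level; ours, on the data set's geometries, are the bond orders and charges, at B3LYP-D3(BJ)/def2-SVP. For the forward direction the calculation gives a barrier of 108.5 kcal/mol in electronic energy at B3LYP-D3/TZVP in the gas phase (above the reactant as the data set optimised it on its own). Between the two sides it gives a 40.1 kcal/mol reaction energy in electronic energy at B3LYP-D3/TZVP in the gas phase (between the molecules of the two sides, each as the data set optimised it on its own). For the way back it gives a 68.5 kcal/mol reverse barrier in electronic energy at B3LYP-D3/TZVP in the gas phase (above the separate products, each as the data set optimised it on its own).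

Verdicts, item by item, for my calibration notes. On the position of the saddle point: the blind forecast that the transition state would be late holds: the saddle point is late. On the forming bond: the blind forecast of 1.85 Å for C7-O6 at the transition state is 0.31 Å longer than the calculated value. On the breaking carbon-carbon bond: the forecast of 2.05 Å for C5-C7 is 0.39 Å shorter than the calculated value. On the height of the climb: the blind forecast of 56.0 kcal/mol for the barrier in electronic energy at B3LYP-D3/TZVP in the gas phase (above the reactant as the data set optimised it on its own) lies 52.5 kcal/mol under the calculated value.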